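`CCOC[CH2:3][C:6](=O)[CH:4]=[N+:8]=[N-:2]`

The carbonyl carbon C6 stands between two other reacting carbons: the methylene carbon C3 on one side and the diazo carbon C4 on the other. C4 bears one hydrogen and the diazo group, whose inner nitrogen N8 carries the formal positive charge and whose terminal nitrogen N2 carries the formal negative charge. C3 bears two hydrogens and a second methylene group, and that group carries the ethoxy group. The reaction as drawn is `CCOC[CH2:3][C:6](=O)[CH:4]=[N+:8]=[N-:2]>>CCOC[CH2:3][CH:4]=[C:6]=O.[N:8]#[N:2]`. As drawn, from left to right, this step is a Wolff rearrangement. The reactant `CCOC[CH2:3][C:6](=O)[CH:4]=[N+:8]=[N-:2]` is an open-chain diazo ketone, neutral overall, and it gives two molecules: the ketene `CCOC[CH2:3][CH:4]=[C:6]=O` and dinitrogen `[N:8]#[N:2]`. Two bonds break. C4-N8 breaks, and the pair N8 and N2 leaves as a separate molecule, in which N8-N2 rises to a triple bond. C3-C6 breaks as well, which parts the ether-bearing chain from the carbonyl carbon. The new bond C3-C4 forms, so the chain that stood on C6 now stands on C4. C6-C4 rises to a double bond. The ethoxy group and the methylene group next to C3 take part in none of these bond changes. The ketene thus has C4 bearing its hydrogen, the chain through C3 and the double bond to C6, while C6 bears two double bonds, one to C4 and one to its oxygen. Both products are drawn with all formal charges at zero. Gas phase, electronic energies, barriers from the reactant at its lowest located minimum; the geometries come from B3LYP-D3(BJ)/def2-SVP. The barrier of this step: 44.3 kcal/mol at B3LYP-D3(BJ)/def2-SVP; 38.6 kcal/mol at B3LYP-D3(BJ)/def2-TZVP; the move, -5.7 kcal/mol. The class's own record, 101 steps computed alike: a median move of -5.7 kcal/mol, eight of ten from -6.2 kcal/mol to -4.9 kcal/mol: this step lies inside that span. The barrier at B3LYP-D3(BJ)/def2-SVP with the class's median added came within 0.8 kcal/mol of the barrier at B3LYP-D3(BJ)/def2-TZVP in eight of ten or more of these steps: allow for as much on a next step of the class. For this step too the sum came within the allowance: 38.6 kcal/mol, 0.0 kcal/mol from its barrier at B3LYP-D3(BJ)/def2-TZVP; with nothing added the two barriers lie 5.7 kcal/mol apart; this step is one of the 101 steps counted.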